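`CC(C)O[C@H:6]1[CH:8]=[CH:1][S:9]1`

Study notes, thiete step. The isopropoxy group sits on C6, which is also bonded to S9 and C8. C8 and C1 share the double bond, and C1 carries S9. The reactant is a four-membered ring holding one sulfur and three carbons. As drawn: `CC(C)O[C@H:6]1[CH:8]=[CH:1][S:9]1>>CC(C)O/[CH:6]=[CH:8]/[CH:1]=[S:9]`. Going left to right, S9-C6 breaks, S9-C1 rises to a double bond, C8-C6 rises to a double bond and C1-C8 drops to a single bond.

The step drawn here, read from left to right, is a four-electron ring opening of a 2H-thiete.

What would one predict from the drawing alone? The forecaster reasoned that an oxygen lone pair on C6 would donate into the breaking bond and stabilise the partial positive charge building there. That should leave a barrier lower than that of a plain four-membered ring opening. The forecaster thought that opening the small ring would release energy. It reasoned that the open chain should gain more from a push-pull link between the alkoxy oxygen at one end and the sulfur at the other. It concluded that the reaction would be clearly exothermic.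

Convention first, for later me: what follows is electronic energy at ωB97M-V/def2-TZVP on geometries from B3LYP-D3(BJ)/def2-SVP in the gas phase wherever nothing else is named, with each barrier counted from the reactant at its lowest located minimum. For this opening the calculation gives an 11.9 kcal/mol barrier in electronic energy above the reactant at its lowest located minimum at ωB97M-V/def2-TZVP//B3LYP-D3(BJ)/def2-SVP in the gas phase. Turning to the height of the saddle point, the blind forecast of 22.0 kcal/mol for the barrier in electronic energy above the reactant at its lowest located minimum at ωB97M-V/def2-TZVP//B3LYP-D3(BJ)/def2-SVP in the gas phase came out 10.1 kcal/mol too high.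

Now the other starting point of the count. That start yields an 11.9 kcal/mol barrier in electronic energy above the minimum at the reactant end of the path at ωB97M-V/def2-TZVP//B3LYP-D3(BJ)/def2-SVP in the gas phase.

Next the level of theory, with the geometries left alone. With the saddle point and the minima on both sides kept as optimised at B3LYP-D3(BJ)/def2-SVP, the barrier in electronic energy above the reactant at its lowest located minimum in the gas phase comes to 6.6 kcal/mol at B3LYP-D3(BJ)/def2-SVP, 9.2 kcal/mol at PBE0-D3(BJ)/def2-SVP, 10.7 kcal/mol at ωB97X-D/def2-SVP, 11.4 kcal/mol at ωB97X-D/def2-TZVP and 11.9 kcal/mol at ωB97M-V/def2-TZVP. Now each shift on its own. Set against B3LYP-D3(BJ)/def2-SVP, PBE0-D3(BJ)/def2-SVP//B3LYP-D3(BJ)/def2-SVP raises the barrier, counted from the reactant at its lowest located minimum, by 2.6 kcal/mol, both in electronic energy in the gas phase. Next in the series, set against B3LYP-D3(BJ)/def2-SVP, ωB97X-D/def2-SVP//B3LYP-D3(BJ)/def2-SVP raises the barrier, counted from the reactant at its lowest located minimum, by 4.1 kcal/mol, both in electronic energy in the gas phase. And for the remaining comparison, set against B3LYP-D3(BJ)/def2-SVP, ωB97X-D/def2-TZVP//B3LYP-D3(BJ)/def2-SVP raises the barrier, counted from the reactant at its lowest located minimum, by 4.8 kcal/mol, both in electronic energy in the gas phase.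

Continuum solvent comes last, two solvents with two models each. Going from the gas phase to a conductor-like polarizable continuum model of toluene at B3LYP-D3(BJ)/def2-SVP, in electronic energy, lowers the barrier, counted from the reactant at its lowest located minimum, by 1.1 kcal/mol. Swapping the model, going from the gas phase to the SMD (solvation model based on density) continuum model of toluene at B3LYP-D3(BJ)/def2-SVP, in electronic energy, lowers the barrier, counted from the reactant at its lowest located minimum, by 1.2 kcal/mol. Moving to the other solvent, going from the gas phase to a conductor-like polarizable continuum model of acetonitrile at B3LYP-D3(BJ)/def2-SVP, in electronic energy, lowers the barrier, counted from the reactant at its lowest located minimum, by 2.2 kcal/mol. Swapping the model once more, going from the gas phase to the SMD (solvation model based on density) continuum model of acetonitrile at B3LYP-D3(BJ)/def2-SVP, in electronic energy, lowers the barrier, counted from the reactant at its lowest located minimum, by 2.4 kcal/mol.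

Now where the step leads, the open chain `CC(C)O/C=C/C=S`. For the ring going to this chain, the calculation arrives at a -9.3 kcal/mol reaction energy in electronic energy between the minima at the two ends of the path at ωB97M-V/def2-TZVP//B3LYP-D3(BJ)/def2-SVP in the gas phase. Beside it stands a -16.2 kcal/mol reaction energy in electronic energy between the minima at the two ends of the path at B3LYP-D3(BJ)/def2-SVP in the gas phase. Then there is a -11.2 kcal/mol reaction energy in electronic energy between the separate, relaxed molecules of the two sides at ωB97M-V/def2-TZVP//B3LYP-D3(BJ)/def2-SVP in the gas phase. The blind forecast of -12.0 kcal/mol for the reaction energy in electronic energy between the separate, relaxed molecules of the two sides at ωB97M-V/def2-TZVP//B3LYP-D3(BJ)/def2-SVP in the gas phase came out 0.8 kcal/mol too low, which counts as a hit.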